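A: Take `[C:3](=[O:2])([NH:6][c:1]1sc(c(n1)C(C)C)Br)[C@@H:5]([CH2:7]C1CCOCC1)c1ccc(S(=O)(=O)C2CC2)cc1`, compound P. From the isopropyl end we cross the thiazole ring, which also carries bromine, and reach C1, the ring carbon between nitrogen and sulfur. C1 holds N6, N6 holds H6 and C3, and C3 holds O2 and C5. C5 bears a phenyl ring with a cyclopropylsulfonyl group, and C7 leads from it to an oxane ring.

B: Now `O=c1c2c([o:9]c(c1)-c1ccccc1Cl)[c:13]([cH:8]cc2O)[NH:15][C:11](=[O:14])[c:10]1ccc(OC)cc1`, compound Q. From the methoxy end we cross a benzene ring to C10, then reach C11 with O14, then N15 with H15 and C13. C13 lies in the benzene part of a chromone, beside the ring-fusion carbon that holds O9.

A: Where do the geometries and energies come from?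

B: Both energies and geometries were taken from OrbMol v2, a neural network potential.

A: What do the drawings share at the moving part?

B: Each shows a rotation around the bond from carbon to nitrogen in an N-aryl amide. Each nitrogen holds a hydrogen and an aromatic ring carbon. They part at the carbonyl carbon: C3 bears a saturated carbon, C11 an aromatic one. Compound Q also places ring oxygen O9 beside the amide hydrogen.

A: Follow compound P first.

B: In the form it leaves C1 of compound P stands on the side of O2, and in the form it reaches H6 does. The torsion angle O2-C3-N6-H6 of compound P moves from about 180° through 70° at the saddle to about 10°. C3-N6 of compound P goes from 1.37 Å in the form it leaves to 1.46 Å in the transition state and to 1.38 Å in the form it reaches. At the transition state the total of the bond angles around N6 of compound P comes to about 340°; it is 360° in the form it leaves and 359° in the form it reaches. At the transition state C1 and H6 of compound P straddle the carbonyl plane and lean toward O2. In the form it leaves the torsion angle N6-C3-C5-C7 of compound P is about 145°, at the saddle point 69°, in the form it reaches about 140°. A turn about C3-C5 of compound P comes with the motion.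

A: And the energy?

B: Numbers mean gas-phase electronic energy, measured from the starting form. We find a climb of 19.5 kcal/mol to the saddle point for compound P. One starting conformer of each molecule was followed. The second minimum of compound P sits 5.8 kcal/mol above the first. There is also a barrier of 13.7 kcal/mol for the way back of compound P.

A: What stands behind those energies?

B: The potential was fitted to ωB97M-V in def2-TZVPD.

A: Now compound Q.

B: The side of O14 of compound Q is held by C13 in the form it leaves and by H15 in the form it reaches. In the form it leaves the dihedral angle O14-C11-N15-H15 of compound Q is about 170°, at the transition state 65°, in the form it reaches about 5°. At the transition state C11-N15 of compound Q comes to 1.45 Å; it is 1.37 Å in the form it leaves and 1.38 Å in the form it reaches. At the saddle point the angle sum at N15 of compound Q comes to about 335°; it is 360° in the form it leaves and 358° in the form it reaches. At the saddle point both groups on N15 of compound Q lean toward O14, one on each face of the carbonyl plane. H15···O9 of compound Q moves from 2.2 Å through 2.2 Å at the transition state to 2.9 Å. The tilt about N15-C13, counted from flat, of compound Q is about 10° in the form it leaves, about 45° at the saddle point and about 50° in the form it reaches. A turn about N15-C13 of compound Q comes with the motion. C11-C10 of compound Q goes from 1.50 Å in the form it leaves to 1.48 Å at the saddle and to 1.49 Å in the form it reaches. A turn about C10-C11 of compound Q comes with the motion.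

A: And its energy?

B: The calculation finds a barrier of 14.4 kcal/mol for compound Q. The step of compound Q ends 3.3 kcal/mol above its start. Add to that a return barrier of compound Q of 11.1 kcal/mol.

A: Compare the pair.

B: From compound Q to compound P the barrier goes up by 5.1 kcal/mol.

A: What limits that comparison?

B: These are different molecules, so a gap in barrier need not come from the axis alone.

A: And the routes over the top?

B: Each molecule has one located saddle point here, and more may exist.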